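The step `N/[N:6]=[CH:8]\[CH2:9][CH:1]=O>>N[N:6]([CH:1]=O)[CH:8]=[CH2:9]` has to make one bond, N6-C1, and break one, C1-C9. Read from the drawn structures, the formyl group leaves C9 and ends on N6, the nitrogen that carries the amino group. In the same step N6-C8 drops to a single bond and C8-C9 rises to a double bond. The amino nitrogen stays on N6 in both structures, and the oxygen stays on C1. At the saddle point the reacting atoms N6, C8, C9 and C1 form a ring of four atoms.

The saddle point and the minima on both sides were optimised at B3LYP-D3(BJ)/def2-SVP in the gas phase. Every other level named below is a single point on those geometries. Two questions are open. How high does the saddle point stand above the reactant minimum, and how far does that number differ from level to level? And what is the energy of the product minimum against the reactant minimum? Energies are given in electronic energy at B3LYP-D3(BJ)/def2-SVP in the gas phase, unless something else is named, and a barrier is counted from the minimum at the reactant end of the path.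

The shifts come ahead of the barriers, and the dispersion term opens the series. At B3LYP-D3(BJ)/def2-SVP, in electronic energy, the D3(BJ) dispersion term moves the barrier, counted from the minimum at the reactant end of the path, by 0.7 kcal/mol, which counts as about the same. Next comes the first of the two levels with another functional and another basis set. In electronic energy in the gas phase, the change from B3LYP-D3(BJ)/def2-SVP to M06-2X/def2-TZVP//B3LYP-D3(BJ)/def2-SVP raises the barrier, counted from the minimum at the reactant end of the path, by 1.8 kcal/mol. The remaining level is the second of these. In electronic energy in the gas phase, the change from B3LYP-D3(BJ)/def2-SVP to ωB97M-V/def2-TZVP//B3LYP-D3(BJ)/def2-SVP raises the barrier, counted from the minimum at the reactant end of the path, by 3.1 kcal/mol.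

Now the barriers themselves, in the same order. For the passage of the formyl group from C9 to N6 through the saddle point, the calculation finds a barrier of 54.0 kcal/mol in electronic energy above the minimum at the reactant end of the path at B3LYP-D3(BJ)/def2-SVP in the gas phase. The next single point comes to a barrier of 54.7 kcal/mol in electronic energy above the minimum at the reactant end of the path at B3LYP/def2-SVP//B3LYP-D3(BJ)/def2-SVP in the gas phase. Then stands a barrier of 55.8 kcal/mol in electronic energy above the minimum at the reactant end of the path at M06-2X/def2-TZVP//B3LYP-D3(BJ)/def2-SVP in the gas phase. The series closes with a barrier of 57.1 kcal/mol in electronic energy above the minimum at the reactant end of the path at ωB97M-V/def2-TZVP//B3LYP-D3(BJ)/def2-SVP in the gas phase.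

The remaining question concerns the two ends of the path. The product `[CH2:9]=[CH:8][N:6](N)[CH:1]=O` has the formyl group on N6 and a double bond C8-C9, and the reactant `N/[N:6]=[CH:8]\[CH2:9][CH:1]=O` has that group on C9 and a double bond N6-C8. For this pair the calculation yields a reaction energy of -12.4 kcal/mol in electronic energy between the minima at the two ends of the path at B3LYP-D3(BJ)/def2-SVP in the gas phase. The next single point comes to a reaction energy of -12.3 kcal/mol in electronic energy between the minima at the two ends of the path at B3LYP/def2-SVP//B3LYP-D3(BJ)/def2-SVP in the gas phase. Then stands a reaction energy of -11.8 kcal/mol in electronic energy between the minima at the two ends of the path at M06-2X/def2-TZVP//B3LYP-D3(BJ)/def2-SVP in the gas phase. The series closes with a reaction energy of -10.4 kcal/mol in electronic energy between the minima at the two ends of the path at ωB97M-V/def2-TZVP//B3LYP-D3(BJ)/def2-SVP in the gas phase.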